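Let us begin with what the forecaster has on the board: the structures and the bonds that change. Every energy, length and bond order of the calculation stays hidden from it. We write the step out as drawn: `Fc1cc(F)cc([CH2:7][OH:3])c1.C/[CH:8]=[N:5]/C>>Fc1cc(F)cc([CH:7]=[O:3])c1.C[CH2:8][NH:5]C`. The step drawn here, read from left to right, is an uncatalysed transfer of two hydrogens from an alcohol to an imine. Here partner A is `[OH:3][CH2:7]c1cc(F)cc(F)c1`, which bears H7, O3, C7 and H3, and partner B is `C/[CH:8]=[N:5]/C`, which bears N5 and C8.

Let us read the drawing slowly. In partner A, C7 is bonded to a ring that bears two fluorine atoms, and C7 also carries H7 and O3, while O3 carries H3. In partner B, C8 is doubly bonded to N5, and each of these two atoms bears a methyl group. Two bonds form, H7-C8 and H3-N5, and two break, H7-C7 and O3-H3. On the right of the arrow, C7-O3 has risen to a double bond and C8-N5 has dropped to a single bond.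

Now we follow the forecaster's thinking. The forecaster reasoned that the shift of H7 as a hydride from C7 to C8 would be the harder of the two transfers. It expected the two fluorine atoms to make C7 a poorer hydride donor. It also expected the methyl groups to make the imine a slightly less eager hydride acceptor. Both effects should push the barrier up a little. The forecaster reasoned that the lack of any catalyst or polar medium would keep the barrier up as well. The forecaster pictured H7-C7 as stretched but unbroken at the transition state. The forecaster reasoned that a proton moving between two electronegative atoms should stand somewhat closer to N5. With both changes partly advanced and the overall step near thermoneutral, the forecaster concluded that the transition state would be central.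

Now we turn to the calculation. The level is B3LYP-D3(BJ)/def2-SVP in the gas phase and the energies are given in electronic energy, unless something else is named; a barrier is counted from the complex of the two partners. For the overall balance of the step we write down a reaction energy of 2.2 kcal/mol in electronic energy between the minima at the two ends of the path at B3LYP-D3(BJ)/def2-SVP in the gas phase. The climb to the saddle point comes out as a 31.9 kcal/mol barrier in electronic energy above the complex of the two partners at B3LYP-D3(BJ)/def2-SVP in the gas phase. The blind forecast of 37.0 kcal/mol for the barrier in electronic energy above the complex of the two partners at B3LYP-D3(BJ)/def2-SVP in the gas phase was 5.1 kcal/mol too high.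

What do the two partners pay on the way up? The electronic distortion energy of partner B at B3LYP-D3(BJ)/def2-SVP in the gas phase, 9.9 kcal/mol, is smaller than that of partner A, 65.8 kcal/mol. As for their frontier orbitals, the gap from the HOMO of partner A to the LUMO of partner B, 7.1 eV, is larger than the gap from the HOMO of partner B to the LUMO of partner A, 5.9 eV.

Next we go to the geometry, bond by bond, and take the carbon that gives up H7. The optimised path runs from H7-C7 measuring 1.11 Å at the reactant end of the path to H7-C7 measuring 1.26 Å at the transition state. The forecast of 1.38 Å for H7-C7 was 0.12 Å too long.

We cross over to the nitrogen. The new bond there has H3-N5 measuring 1.13 Å, which we set beside H3-N5 measuring 1.02 Å at the product end of the path. The blind forecast of 1.30 Å for H3-N5 at the transition state was 0.17 Å too long.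

The remaining pair completes the board, with H7-C8 measuring 1.56 Å and O3-H3 measuring 1.41 Å.

That leaves the look of the transition state, and for this we need a scale. By bond order is meant the Wiberg bond order in the IAO basis, by charge the IAO charge. We write the values beside the bonds, pair by pair. The bond order of H3-N5 at the transition state, 0.63, is larger than that of H7-C8, 0.30. The bond order of O3-H3 at the transition state, 0.26, is smaller than that of H7-C7, 0.61.

How far has each bond come? Taking H7, H7-C7 has covered 35% of the way to its product bond order at the transition state, and H7-C8 has covered 32% of the way to its product bond order. Moving to H3, O3-H3 has covered 67% of the way to its product bond order, and H3-N5 has covered 65% of the way to its product bond order. On average the four forming and breaking bonds stand at 50% of their change in bond order. We add a synchronicity of 0.78 at the transition state to the board, and the path has a single stage. The blind forecast that the transition state would be central holds: the saddle point is central.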